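Exam question: for the step `CC(C)/[CH:9]=[S+:7]/[O-:6].C[CH:5]=[CH2:4]>>CC(C)[C@H:9]1[S:7][O:6][CH2:4][C@@H:5]1C`, which bonds change, what does the transition state look like, and how high is the barrier?

C9 carries an isopropyl group and one hydrogen and is doubly bonded to S7, which in turn bears O6. S7 holds the formal positive charge and O6 the formal negative one. On the alkene, C5 carries the methyl group and C4 is the unsubstituted methylene end. Partner A is `CC(C)/[CH:9]=[S+:7]/[O-:6]`, which bears O6, S7 and C9, and partner B is `[CH2:4]=[CH:5]C`, which bears C4 and C5. The step drawn here, read from left to right, is a 1,3-dipolar cycloaddition of a sulfine (a thiocarbonyl oxide) to an alkene.

Two bonds form, C9-C5 and O6-C4. In the product the ring runs C9, S7, O6, C4, C5 and back to C9, so it has five members. C9-C5 joins two carbons that each carry a substituent, while O6-C4 joins the oxygen to the methylene end. C9-S7 drops to a single bond, and C5-C4 drops to a single bond.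

For the progress of these bonds, bond orders are Wiberg bond orders in the IAO basis and charges are IAO charges, at B3LYP-D3(BJ)/def2-SVP.

From the structures, the forecaster reasoned that the carbon-carbon contact would be the dominant orbital interaction. It expected C9-C5 to be further along than O6-C4 at the transition state. The forecaster expected a moderately short C9-C5 distance and a noticeably longer O6-C4 distance. It reasoned that the polar oxygen-carbon bond would need less advance to reach the same electronic commitment. It also reasoned that the long sulfur-oxygen lever would keep O6 further from C4. The forecaster reasoned that the contact of the isopropyl and methyl groups at the carbon-carbon end would push the barrier up.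

The saddle point of this exo path has a single imaginary frequency of 442i cm-1. Its two forming bonds show lengths of 2.23 Å for C9-C5 and 2.15 Å for O6-C4 at the transition state. The forecast of 2.25 Å for C9-C5 is 0.02 Å longer than the calculated value and counts as a hit. At the oxygen end, the forecast of 2.40 Å for O6-C4 is 0.25 Å longer than the calculated value.

How do the two new bonds compare in progress? C9-C5 has made 38% of its change in bond order, and O6-C4 has made 35% of its change in bond order. The optimised structure has a synchronicity of 0.95 at the transition state. On the relative progress of this pair, the blind forecast that C9-C5 would be further along than O6-C4 at the transition state does not hold: C9-C5 and O6-C4 are about equally far along at the transition state. Among the bonds already present, the same structure has C9-S7 with a bond order of 1.31 at the transition state, C5-C4 with a bond order of 1.53 and S7-O6 with a bond order of 1.14.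

Where does this point lie on the path? The two forming bonds have made 36% of their change in bond order on average, and the saddle point is early. Taking the whole path, along the path the bonds change in one stage.

Which partner gives electrons? Partner B has given up 0.08 e of charge at the transition state, and partner A has taken up 0.08 e of charge at the transition state. The frontier orbitals stand beside this: the gap from the HOMO of partner A to the LUMO of partner B at B3LYP-D3(BJ)/def2-SVP, 7.1 eV, is larger than the gap from the HOMO of partner B to the LUMO of partner A at B3LYP-D3(BJ)/def2-SVP, 5.1 eV.

What remains is the height of the climb. Barriers are counted from the separated molecules; unless something else is named they are given in electronic energy with zero-point energy, in the gas phase, at ωB97M-V/def2-TZVP//B3LYP-D3(BJ)/def2-SVP. The calculation gives a 24.3 kcal/mol barrier in electronic energy with zero-point energy above the separated molecules at ωB97M-V/def2-TZVP//B3LYP-D3(BJ)/def2-SVP in the gas phase. The blind forecast of 20.0 kcal/mol for the barrier in electronic energy with zero-point energy above the separated molecules at ωB97M-V/def2-TZVP//B3LYP-D3(BJ)/def2-SVP in the gas phase lies 4.3 kcal/mol under the calculated value.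

On the cost of bending each partner into shape, the 14.5 kcal/mol of electronic energy to distort partner A, the 7.9 kcal/mol of electronic energy to distort partner B and the electronic interaction energy of -10.8 kcal/mol between them add up to the barrier of 11.6 kcal/mol in electronic energy above the separated molecules at B3LYP-D3(BJ)/def2-SVP in the gas phase.

The step ends with a reaction energy in electronic energy with zero-point energy between the separate, relaxed molecules of the two sides at ωB97M-V/def2-TZVP//B3LYP-D3(BJ)/def2-SVP in the gas phase that comes to -30.0 kcal/mol.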